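`F[C:3]([CH:5]=[CH2:9])=[CH2:4].CC1(C)CC(C)(C)[C:7]1=[S:1]`

The bonds that have to be made are C4-C7 and C9-S1, and none has to be broken outright, in the reaction drawn as `F[C:3]([CH:5]=[CH2:9])=[CH2:4].CC1(C)CC(C)(C)[C:7]1=[S:1]>>CC1(C)CC(C)(C)[C:7]12[CH2:4][C:3](F)=[CH:5][CH2:9][S:1]2`. As drawn, from left to right, this step is a hetero-Diels-Alder reaction of a diene with a thiocarbonyl compound. The diene is a chain of four carbons in the sequence C4, C3, C5, C9, with double bonds C4-C3 and C5-C9. C4 and C9 are its two methylene ends, C3 carries a fluorine atom, and C5 carries one hydrogen. The thiocarbonyl compound is a four-membered carbocycle in which the ring atom C7 holds the double bond to sulfur, S1. Each ring neighbour of C7 is a quaternary carbon bearing two methyl groups, and the fourth ring atom is a methylene group. In the step, C4-C7 forms at the thiocarbonyl carbon and C9-S1 forms at the sulfur. C7-S1 drops to a single bond. C4-C3 and C5-C9 each drop to a single bond, and C3-C5 rises to a double bond. The product has a new six-membered ring containing sulfur, and the new double bond C3-C5 carries the fluorine on C3. C7 now bears S1 and C4 beside its two ring neighbours, and it is the spiro atom shared by the four-membered and the six-membered ring. The two barriers are taken from the separated molecules; one level serves throughout, B3LYP-D3(BJ)/def2-SVP, for geometries and harmonic frequencies too; free energies are for ideal gases at 1 atm each, 298.15 K; in this class two molecules meet at the saddle point. Three terms lead from the electronic barrier to the free energy of activation: zero-point energy, thermal enthalpy, and minus the temperature times the entropy, each as a change. The electronic barrier of this step, 13.2 kcal/mol, becomes 28.9 kcal/mol in free energy: the correction amounts to +15.7 kcal/mol. At the saddle point the two partners travel and tumble as one body; the free motion that is lost shows in the entropy term, +14.9 kcal/mol by itself. +14.7 kcal/mol is the median correction over 148 of the class's steps, and +13.8 kcal/mol to +15.8 kcal/mol holds four in five of them; the step told here lies inside that range. Once 14.7 kcal/mol was added, the electronic barrier came within the margin, 1.1 kcal/mol, of the barrier in free energy in at least four of five counted steps; estimate a further step likewise. Applied here the rule yields 27.9 kcal/mol, the calculation 28.9 kcal/mol; that leaves 1.0 kcal/mol, which is inside the margin.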